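`c1[cH:9][c:8](ccc1)-[c:3]1[c:5](C)n[nH:12][c:6]1-[c:4]1[cH:2]c(c(O)c[c:7]1[OH:11])Cl`

This molecule has a five-membered pyrazole ring joined by a single bond to a benzene ring, and a phenyl ring hangs from the pyrazole as well. The pyrazole holds N12 and its neighbouring nitrogen, and C3, C5 and C6 complete the ring, with a methyl group on C5. The benzene ring carries a chlorine and two hydroxy groups. Here is the drawing: `c1[cH:9][c:8](ccc1)-[c:3]1[c:5](C)n[nH:12][c:6]1-[c:4]1[cH:2]c(c(O)c[c:7]1[OH:11])Cl`. The moving part is the bond C4-C6, and the turn carries the whole benzene ring, with its chlorine and hydroxy groups, around that axis. The motion is a biaryl-type turn through the plane. Of the four atoms beside the axis, C7 bears a hydroxy group, C2 bears a hydrogen, C3 bears an aryl ring and N12 bears a hydrogen. Going through the plane brings C7 past N12 and C2 past C3. The source of both geometries and energies is a neural network potential named OrbMol v2.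

The forecaster, with only the drawing and the motion in hand, looked first at the side where O11 lay beside H12 and saw an attractive contact, a six-membered hydrogen-bonded ring, provided the hydroxyl hydrogen turned away, which it did freely. That side helped planarity instead of hindering it. The cost, in the forecaster's reading, lay on the other edge, where H2 pushed against C3 and its phenyl ring. The five-membered ring splayed its substituents outward and eased that contact, and the phenyl could turn almost perpendicular to the pyrazole, leaving H2 facing C8 instead of the hydrogen on C9. Some repulsion and angle bending stayed, but conjugation between the rings and the attraction between the nitrogen hydrogen and the oxygen paid much of it back. The forecaster concluded that the minimum was twisted but not perpendicular, a compromise between those attractions and the crowded phenyl. The barrier through the flat form was judged small, as only a hydrogen faced the bulky neighbour.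

The potential stands in for ωB97M-V with def2-TZVPD. Here is what the calculation found. The angle between the two ring planes is about 30° before the turn, 0° in the transition state and about 30° after the turn. The guess for the twist at the start, 42°, lay about 12° too wide. The dihedral angle C7-C4-C6-C3 is 180° in the transition state. The angle C4-C6-C3 is 131° at all three points. C3-C8 turns as well on the way. Where C7 passes N12, the nearest approach is O11···H12 at 2.02 Å. On the edge where C2 faces C3, the closest contact at the transition state is H2···C8 at 2.37 Å. Counting starts at the starting form, with gas-phase electronic energy, save where noted. The turn needs a climb of 1.1 kcal/mol in electronic energy to the saddle point, and the same path has a barrier of 1.7 kcal/mol in free energy at 298 K, low modes treated after Grimme. The barrier comes from a single starting conformer. The forecast of 3.0 kcal/mol for the barrier in electronic energy came out 1.9 kcal/mol too high. The start and the end of the turn are drawn alike. End minus start comes to 0.0 kcal/mol in electronic energy, and the two count as level. In free energy at 298 K, end minus start is 0.0 kcal/mol. The passage with C7 facing C3 was not computed.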